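Bonds to make in `FC(F)(F)c1ccc(/[CH:4]=[S+:6]/[O-:8])cc1.FC(F)(F)[C:9]#[CH:3]>>FC(F)(F)c1ccc([C@@H:4]2[S:6][O:8][C:9](C(F)(F)F)=[CH:3]2)cc1`: C4-C3 and O8-C9. As drawn, from left to right, this step is a 1,3-dipolar cycloaddition of a sulfine (a thiocarbonyl oxide) to an alkyne.

The sulfine is `[O-:8]/[S+:6]=[CH:4]/c1ccc(C(F)(F)F)cc1`. Its reacting chain runs C4, S6, O8. C4 carries one hydrogen and a benzene ring and is double-bonded to S6. S6 has the formal plus charge and O8 the formal minus charge. The benzene ring has a trifluoromethyl group para to the ring carbon attached to C4, and no bond of that group changes.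

The alkyne is `[CH:3]#[C:9]C(F)(F)F`, with its triple bond between C3 and C9. C3 is the terminal carbon and carries one hydrogen. C9 carries a second trifluoromethyl group.

Two bonds form, both between the two molecules. C4-C3 joins the carbon end of the sulfine to the hydrogen-bearing end of the alkyne. O8-C9 joins the oxygen end of the sulfine to the alkyne carbon with the trifluoromethyl group. C4-S6 drops to a single bond. C3-C9 drops to a double bond. O8-S6 is drawn as a single bond on both sides. No bond is drawn as broken. The reacting atoms C4, S6, O8, C9 and C3 form a ring of five atoms at the saddle point.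

What is new in `FC(F)(F)[C:9]1=[CH:3][C@H:4](c2ccc(C(F)(F)F)cc2)[S:6][O:8]1` is a ring of five atoms: one sulfur, one oxygen and three carbons, with no formal charges. C4 is now a stereocentre, with its hydrogen and the benzene ring, and C9 bears its trifluoromethyl group on the ring's one double bond.

Barriers from the separated molecules, in electronic energy, in the gas phase, on geometries optimised at B3LYP-D3(BJ)/def2-SVP. -6.8 kcal/mol: by so much this step's barrier moves from B3LYP/def2-SVP, 15.4 kcal/mol, to B3LYP-D3(BJ)/def2-SVP, 8.6 kcal/mol. Among the 511 steps of its class computed alike the median move is -8.9 kcal/mol; between -10.6 kcal/mol and -6.8 kcal/mol lie eight of ten: this step lies at the upper edge of that span. Add the class's median to a barrier at B3LYP/def2-SVP: in eight of ten or more of these steps the sum lay within 2.1 kcal/mol of the barrier at B3LYP-D3(BJ)/def2-SVP; on a next step of the class allow for as much. Tried on this step: 6.5 kcal/mol expected, 8.6 kcal/mol found at B3LYP-D3(BJ)/def2-SVP: off by 2.1 kcal/mol, inside the allowance. The def2-SVP basis is too small for the bonds of oxidised sulfur. On the same geometries the more reliable ωB97M-V/def2-TZVP gives this step a barrier of 17.4 kcal/mol.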